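Let us put the step on the board: `Cc1ccc(/[CH:8]=[S+:3]/[O-:5])cc1.FC(F)(F)[C:4]#[CH:6]>>Cc1ccc([C@@H:8]2[S:3][O:5][C:4](C(F)(F)F)=[CH:6]2)cc1`. Two bonds have to be made, C8-C6 and O5-C4. As drawn, C8-S3 drops to a single bond, and C6-C4 goes from a triple bond to a double bond. The aryl ring stands on C8 and the trifluoromethyl group on C4, and S3, O5, C4, C6 and C8 end up in a five-membered ring.

The step drawn here, read from left to right, is a 1,3-dipolar cycloaddition of a sulfine (a thiocarbonyl oxide) to an alkyne.

So what do we write down when a colleague asks for the barrier of this step? How high is the saddle point, in which kind of energy, and counted from where? We take these questions one at a time.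

Let us fix the convention: barriers are counted from the separated molecules; unless something else is named they are given in electronic energy, in the gas phase, at ωB97M-V/def2-TZVP//B3LYP-D3(BJ)/def2-SVP. On that footing the saddle point stands at a barrier of 16.8 kcal/mol in electronic energy above the separated molecules at ωB97M-V/def2-TZVP//B3LYP-D3(BJ)/def2-SVP in the gas phase.

Now we walk through the kinds of energy, one term at a time. Zero-point energy is the vibrational energy that a molecule retains even in its lowest vibrational state. With it included, the calculation places the saddle point at a barrier of 17.6 kcal/mol in electronic energy with zero-point energy above the separated molecules at ωB97M-V/def2-TZVP//B3LYP-D3(BJ)/def2-SVP in the gas phase. Next comes enthalpy, with a barrier of 17.2 kcal/mol in enthalpy above the separated molecules at ωB97M-V/def2-TZVP//B3LYP-D3(BJ)/def2-SVP in the gas phase. Free energy is the next entry on our board, and there we write a barrier of 29.0 kcal/mol in free energy (harmonic, 1 atm) above the separated molecules at ωB97M-V/def2-TZVP//B3LYP-D3(BJ)/def2-SVP in the gas phase. Now we change the treatment of the low modes, which brings us to a barrier of 30.5 kcal/mol in free energy (low modes after Grimme, 1 atm) above the separated molecules at ωB97M-V/def2-TZVP//B3LYP-D3(BJ)/def2-SVP in the gas phase.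

The standard state is the remaining choice. Changing it, we write down a barrier of 27.1 kcal/mol in free energy (harmonic, 1 M) above the separated molecules at ωB97M-V/def2-TZVP//B3LYP-D3(BJ)/def2-SVP in the gas phase. With the low modes treated the other way, we have a barrier of 28.6 kcal/mol in free energy (low modes after Grimme, 1 M) above the separated molecules at ωB97M-V/def2-TZVP//B3LYP-D3(BJ)/def2-SVP in the gas phase.

Now we move the zero itself. The two partners form a complex, and the minimum at the reactant end of the path is a starting point of its own. Counted from there, the saddle point stands at a barrier of 19.5 kcal/mol in electronic energy above the complex of the two partners at ωB97M-V/def2-TZVP//B3LYP-D3(BJ)/def2-SVP in the gas phase. Counted from the complex of the two partners the barrier in electronic energy at B3LYP-D3(BJ)/def2-SVP in the gas phase is 4.9 kcal/mol higher than counted from the separated molecules. Keep basis-set superposition in mind: with a double-zeta basis, partners that sit close use each other's basis functions, so the complex and the saddle point both come out a few kcal/mol too low relative to the separated molecules. In free energy, the same complex serves as the zero for a barrier of 22.9 kcal/mol in free energy (harmonic, 1 M) above the complex of the two partners at ωB97M-V/def2-TZVP//B3LYP-D3(BJ)/def2-SVP in the gas phase.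

Where does the step lead? The path closes with a reaction energy of -53.1 kcal/mol in electronic energy between the minima at the two ends of the path at ωB97M-V/def2-TZVP//B3LYP-D3(BJ)/def2-SVP in the gas phase. The step shows a reaction energy of -60.5 kcal/mol in electronic energy between the minima at the two ends of the path at B3LYP-D3(BJ)/def2-SVP in the gas phase.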